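The nitrone `C1C[N+:4]([O-:2])=[CH:8]C1` has its oxygen O2 bonded to N4. O2 carries the formal negative charge and N4 the formal positive charge. N4 is double-bonded to C8, a carbon with one hydrogen, and three methylene groups complete the five-membered ring that holds both atoms. In the alkyne `C[C:9]#[C:5]c1ccoc1`, C9 carries a methyl group, while C5 carries a furan ring, joined through a carbon that is not bonded to the ring oxygen. The reaction as drawn is `C1C[N+:4]([O-:2])=[CH:8]C1.C[C:9]#[C:5]c1ccoc1>>C[C:9]1=[C:5](c2ccoc2)[C@H:8]2CCC[N:4]2[O:2]1`. The step drawn here, read from left to right, is a 1,3-dipolar cycloaddition of a nitrone to an alkyne.

Two bonds form, C8-C5 and O2-C9, so the oxygen end of the nitrone meets the methyl-bearing carbon and C8 meets the furan-bearing carbon. C8-N4 drops to a single bond, and C5-C9, a triple bond in the alkyne, is drawn as a double bond in the product. There, C8 and N4 are shared by the old ring and a new five-membered ring, and neither O2 nor N4 carries a formal charge. C8 keeps its hydrogen and is drawn as a stereocentre.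

For the energies along the path, the level is B3LYP-D3(BJ)/def2-SVP in the gas phase, the energies are given in electronic energy and a barrier is counted from the complex of the two partners, unless something else is named. For how far each bond has changed, bond orders are Wiberg bond orders in the IAO basis and charges are IAO charges.

The pairs to watch are C8 with C5 and O2 with C9: once 2% of the stretch of the path in which the bonds change lies behind, the electronic energy at B3LYP-D3(BJ)/def2-SVP in the gas phase has come to 9.2 kcal/mol above the complex of the two partners; C8-C5 measures 2.68 Å (bond order 0.05), O2-C9 measures 2.49 Å (0.06).

Where on this stretch does the transition state lie? 42% of the stretch of the path in which the bonds change lies before the transition state. What separates C8 from C5, and O2 from C9, at that saddle point? Once 42% of the stretch of the path in which the bonds change lies behind, the electronic energy at B3LYP-D3(BJ)/def2-SVP in the gas phase has come to 19.0 kcal/mol above the complex of the two partners; C8-C5 measures 2.21 Å (bond order 0.32), O2-C9 measures 2.03 Å (0.35). The climb to the transition state comes out as a 19.0 kcal/mol barrier at B3LYP-D3(BJ)/def2-SVP in the gas phase, in electronic energy, above the complex of the two partners. Beside it stands a 21.0 kcal/mol barrier at ωB97M-V/def2-TZVP//B3LYP-D3(BJ)/def2-SVP in the gas phase, in electronic energy, above the complex of the two partners.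

How do O2-C9 and C8-C5 compare at the transition state? At the transition state, O2-C9 and C8-C5 are about equally far along. And how far have the forming bonds come there? The two forming bonds have made 33% of their change in bond order at the transition state, on average: by that measure (under 40% early, over 60% late) it is early; where it lies on the way, in per cent of the stretch, is another measure.

Do the two new bonds change together or one after the other? Along the path C8-C5 and O2-C9 change together. In numbers, C8-C5 is half changed at 54% of the stretch of the path in which the bonds change, and O2-C9 is half changed at 55% of that stretch. The path has a single stage.

C8 with C5 and O2 with C9 are the pairs to look at once more: once 99% of the stretch of the path in which the bonds change lies behind, the electronic energy at B3LYP-D3(BJ)/def2-SVP in the gas phase has come to 24.2 kcal/mol below the complex of the two partners; C8-C5 measures 1.57 Å (bond order 0.94), O2-C9 measures 1.40 Å (1.02).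

From the point at 99% of that stretch the energy has 15.1 kcal/mol yet to fall to the minimum at the product end of the path. The step as a whole has a -39.3 kcal/mol reaction energy at B3LYP-D3(BJ)/def2-SVP in the gas phase, in electronic energy, between the minima at the two ends of the path.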